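Read as drawn, `[N-:9]=[N+:6]=[O:5].CN(C)C(=O)[C:4]#[CH:7]>>CN(C)C(=O)[c:4]1[n:9][n:6][o:5][cH:7]1` has two reacting carbons that carry different groups: C4 bears the dimethylamide group, attached through its carbonyl carbon, and C7 bears a single hydrogen. As drawn, from left to right, this step is a 1,3-dipolar cycloaddition of nitrous oxide to an alkyne. Two separate molecules stand on the left side. Nitrous oxide, `[N-:9]=[N+:6]=[O:5]`, is a chain of three atoms drawn with two double bonds, O5-N6 and N6-N9, with a formal positive charge on the middle atom N6 and a formal negative charge on the end atom N9. The alkyne, `CN(C)C(=O)[C:4]#[CH:7]`, holds its triple bond between C7 and C4. One molecule stands on the right side, `CN(C)C(=O)[c:4]1[n:9][n:6][o:5][cH:7]1`, and it contains a five-membered ring of two carbons, two nitrogens and one oxygen. Two bonds are new on the product side. N9-C4 forms between the nitrogen end of the chain and the carbon that holds the carbonyl group, and O5-C7 forms between the oxygen end and the carbon that holds the hydrogen. The drawing shows no pair of bonded atoms parted on the right side. O5-N6, N6-N9 and C7-C4 each still join the same two atoms, and all three are now drawn as ring bonds in place of two double bonds and a triple bond. The product carries no formal charges as drawn. The level is B3LYP-D3(BJ)/def2-SVP in the gas phase, for geometries and harmonic frequencies too; for both reaction energies the reactant side's energy is taken off the product side's: a difference between the separate, relaxed molecules of the two sides; in this class two molecules become one. For this step the calculation gives a reaction energy of -46.5 kcal/mol in electronic energy and of -42.7 kcal/mol with zero-point energy: its correction is +3.8 kcal/mol. Every vibration keeps some energy even at absolute zero, its zero-point energy, and the correction is the change of that energy; two molecules end as one, so free motion has turned into further vibrations, and the product side holds more zero-point energy. Over 30,156 computed steps of every class in which two molecules become one (up to 28 non-hydrogen atoms), +4.5 kcal/mol is the median correction, and from +3.4 kcal/mol to +5.6 kcal/mol lie four in five; without a class to go by, the rule by the count of molecules gives the estimate: the electronic reaction energy plus 4.5 kcal/mol, with a margin of 1.1 kcal/mol. That margin comes from the classes counted, most of them cycloadditions, and holds less often outside them. The 119 steps counted for this class have their median correction at +3.6 kcal/mol, and four in five of the corrections lie between +3.3 kcal/mol and +3.8 kcal/mol; this step's own correction lies at the upper end of that range. The class's rule gives a further step's reaction energy with zero-point energy as its electronic reaction energy plus 3.6 kcal/mol, and its margin is 0.3 kcal/mol (how far that range reaches from its median: at least four in five of the counted steps stay within that margin); both margins are on the correction between the two kinds of energy, neither on the level's own error. This step by the count of molecules: -42.0 kcal/mol, against -42.7 kcal/mol from the calculation, a gap of 0.7 kcal/mol, inside the count's margin of 1.1 kcal/mol. The class's rule yields -46.5 kcal/mol plus 3.6 kcal/mol, that is -42.9 kcal/mol, and leaves 0.2 kcal/mol to the computed -42.7 kcal/mol: inside the class's margin of 0.3 kcal/mol; here the class's rule comes nearer.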